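Six atoms make up the ring in which the bonds change, and the reaction as drawn shows them: `C1CC[C:2](=[CH2:4])[C:6](=[CH2:8])C1.N#C[CH:1]=[CH2:7]>>N#C[C@@H:1]1[CH2:4][C:2]2=[C:6](CCCC2)[CH2:8][CH2:7]1`. Going round that ring: C4, C2, C6, C8, C7, C1. The step drawn here, read from left to right, is a Diels-Alder reaction.

On the left, the methylene ends C4 and C8 are attached to C2 and C6, and those two carbons belong to the carbocycle of the diene. In the partner, C1 carries the cyano group and C7 is the methylene end. Two bonds form: C8-C7 and C4-C1. C6-C2 rises to a double bond. C8-C6 drops to a single bond, C2-C4 drops to a single bond, C7-C1 drops to a single bond. The cyano group is the reference group for the shape of the transition state, which is exo.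

Open questions for my later self: how high is the barrier of this one saddle point? What value does each kind of energy give it?

Convention first: the level is M06-2X/def2-TZVP//B3LYP-D3(BJ)/def2-SVP in the gas phase, the energies are given in electronic energy and a barrier is counted from the separated molecules, unless something else is named.

Starting from the bare electronic energy, the calculation gives the step a 17.0 kcal/mol barrier at M06-2X/def2-TZVP//B3LYP-D3(BJ)/def2-SVP in the gas phase, in electronic energy, above the separated molecules. With zero-point energy included, the computed value is an 18.6 kcal/mol barrier at M06-2X/def2-TZVP//B3LYP-D3(BJ)/def2-SVP in the gas phase, in electronic energy with zero-point energy, above the separated molecules. Enthalpy is the next kind, and there the step has a 17.9 kcal/mol barrier at M06-2X/def2-TZVP//B3LYP-D3(BJ)/def2-SVP in the gas phase, in enthalpy, above the separated molecules.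

The free energy of activation is the difference in Gibbs free energy between the transition state and the reactants at a given temperature and standard state, the quantity that enters the rate constant in transition state theory.

The harmonic treatment comes to a 30.6 kcal/mol barrier at M06-2X/def2-TZVP//B3LYP-D3(BJ)/def2-SVP in the gas phase, in free energy (harmonic, 1 atm), above the separated molecules. Low modes next: the Grimme treatment yields a 31.3 kcal/mol barrier at M06-2X/def2-TZVP//B3LYP-D3(BJ)/def2-SVP in the gas phase, in free energy (low modes after Grimme, 1 atm), above the separated molecules. The standard state is the remaining thing to vary: the harmonic route has a 28.7 kcal/mol barrier at M06-2X/def2-TZVP//B3LYP-D3(BJ)/def2-SVP in the gas phase, in free energy (harmonic, 1 M), above the separated molecules, and the Grimme route has a 29.4 kcal/mol barrier at M06-2X/def2-TZVP//B3LYP-D3(BJ)/def2-SVP in the gas phase, in free energy (low modes after Grimme, 1 M), above the separated molecules.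

Where does the step lead? To the product `N#C[C@H]1CCC2=C(CCCC2)C1`. The step has a reaction energy of -40.8 kcal/mol at M06-2X/def2-TZVP//B3LYP-D3(BJ)/def2-SVP in the gas phase, in electronic energy, between the minima at the two ends of the path. The step shows a reaction energy of -41.0 kcal/mol at B3LYP-D3(BJ)/def2-SVP in the gas phase, in electronic energy, between the minima at the two ends of the path.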